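`CC(=O)[C:6]#[N+:9][O-:2].c1cc([CH:5]=[CH2:1])ccn1`

Two bonds have to be made, C6-C5 and O2-C1. No bond of the drawn structures is broken outright. C5-C1, the double bond of the vinyl group, drops to a single bond, and C6-N9, drawn triple in the nitrile oxide, ends as a double bond in the product.

Which molecules bring these atoms? The nitrile oxide `CC(=O)[C:6]#[N+:9][O-:2]` carries an acetyl group on C6, and its chain runs from C6 through N9 to O2, with the formal positive charge on N9 and the negative one on O2. The alkene `c1cc([CH:5]=[CH2:1])ccn1` carries the pyridine ring on C5, while C1 is its methylene end.

What comes out? The product `CC(=O)[C:6]1=[N:9][O:2][CH2:1][C@@H:5]1c1ccncc1` holds a new ring of five atoms: C6, N9, O2, C1 and C5. In it the carbon with the pyridine ring is joined to the carbon with the acetyl group, and the methylene carbon is joined to oxygen.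

What does the saddle point look like? There the reacting atoms form a ring of five atoms. The saddle point and the minima on both sides were optimised at B3LYP-D3(BJ)/def2-SVP; the other levels are single points on those geometries.

How high is the barrier at the geometry's own level? A convention is needed here: energies are given in electronic energy at B3LYP-D3(BJ)/def2-SVP in the gas phase, unless something else is named, and a barrier is counted from the separated molecules. The calculation finds a barrier in electronic energy above the separated molecules at B3LYP-D3(BJ)/def2-SVP in the gas phase that comes to 5.1 kcal/mol. Across the whole step it arrives at a reaction energy in electronic energy between the separate, relaxed molecules of the two sides at B3LYP-D3(BJ)/def2-SVP in the gas phase that comes to -44.6 kcal/mol.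

What does the other basis set with the same functional name give? The single points yield a barrier in electronic energy above the separated molecules at B3LYP-D3(BJ)/6-31G(d)//B3LYP-D3(BJ)/def2-SVP in the gas phase that comes to 3.4 kcal/mol. As for the shift, in electronic energy in the gas phase, the change from B3LYP-D3(BJ)/def2-SVP to B3LYP-D3(BJ)/6-31G(d)//B3LYP-D3(BJ)/def2-SVP lowers the barrier, counted from the separated molecules, by 1.7 kcal/mol. For the step as a whole this level has a reaction energy in electronic energy between the separate, relaxed molecules of the two sides at B3LYP-D3(BJ)/6-31G(d)//B3LYP-D3(BJ)/def2-SVP in the gas phase that comes to -48.4 kcal/mol.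

And the third level? Its single points come out with a barrier in electronic energy above the separated molecules at PBE0-D3(BJ)/def2-SVP//B3LYP-D3(BJ)/def2-SVP in the gas phase that comes to 5.4 kcal/mol. The product side enters as a reaction energy in electronic energy between the separate, relaxed molecules of the two sides at PBE0-D3(BJ)/def2-SVP//B3LYP-D3(BJ)/def2-SVP in the gas phase that comes to -51.4 kcal/mol. Against the geometry's own level, in electronic energy in the gas phase, the change from B3LYP-D3(BJ)/def2-SVP to PBE0-D3(BJ)/def2-SVP//B3LYP-D3(BJ)/def2-SVP moves the barrier, counted from the separated molecules, by 0.3 kcal/mol, which counts as about the same.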